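`COC(=O)[C:10]1=[C:6](c2ccccc2Cl)[N:5](C)[C:1](=[O:7])[C:4]1=[O:9]`

Keep your eye on two bonds, N5-C1 and C1-C4, as you read this reaction: `COC(=O)[C:10]1=[C:6](c2ccccc2Cl)[N:5](C)[C:1](=[O:7])[C:4]1=[O:9]>>COC(=O)[C:10](/[C:6](c1ccccc1Cl)=[N:5]/C)=[C:4]=[O:9].[C-:1]#[O+:7]`. The step drawn here, read from left to right, is a loss of carbon monoxide from a pyrrole-2,3-dione to an imidoylketene.

What stands on the left? One molecule, built on a five-membered ring with one nitrogen in it. Start at the nitrogen and walk round: N5 carries a methyl group and is bonded to C1; C1 bears O7 as a carbonyl oxygen and is bonded to C4; C4 bears O9 as a carbonyl oxygen and is bonded to C10; C10 is doubly bonded to C6; and C6 closes back onto N5. What hangs on the last two carbons? C10 carries a methyl ester group, attached through the ester's carbonyl carbon, and C6 carries a phenyl ring with a chlorine in the ortho position.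

What stands on the right? Two separate molecules. The small one is carbon monoxide, made of C1 and O7 alone, with a formal negative charge on C1 and a formal positive charge on O7. The large one is the imidoylketene, an open chain where the five-membered ring stood.

Which bonds are gone? N5-C1 breaks and C1-C4 breaks. Which are new? No bond appears between atoms that were apart on the left; the drawing changes bond orders instead. N5-C6 rises to a double bond, C10-C6 drops to a single bond, and C4-C10 rises to a double bond. C1-O7 is drawn double on the left and triple on the right. What does that leave at C4? Two double bonds, one to C10 and one to O9.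

By reaction energy is meant the difference between the separate, relaxed molecules of the two sides; all energies are electronic energies in the gas phase; one set of geometries, optimised at B3LYP-D3(BJ)/def2-SVP, serves both levels. The reaction energy of this step is 35.6 kcal/mol at B3LYP/def2-SVP, 39.5 kcal/mol at B3LYP-D3(BJ)/def2-SVP: a shift of +3.9 kcal/mol. Among the 226 steps counted for this class, the median shift is +3.9 kcal/mol and eight of ten fall between +3.4 kcal/mol and +4.2 kcal/mol; this step is among those counted and lies inside that span. For a further step in this class, its reaction energy at B3LYP/def2-SVP plus 3.9 kcal/mol stands for the one at B3LYP-D3(BJ)/def2-SVP, with a margin of 0.5 kcal/mol, as far as that span reaches from the median; that margin is on the change of level alone. Worked on this step, 35.6 kcal/mol plus 3.9 kcal/mol makes 39.5 kcal/mol: the value at B3LYP-D3(BJ)/def2-SVP, to the tenth. This step's reaction energy is better taken from ωB97M-V/def2-TZVP, which on the same geometries gives +28.9 kcal/mol.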